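Take the drawn structures and nothing else: `C(C)C[C@H]1C(C(N(c2c(Cl)ccc([c:9]2)C)C[CH:4]=[CH2:1])=O)=C(NC2CCCC(=O)C=21)C>>C(C[C@@H]1C2=C(CCCC2=O)NC(C)=C1C(=O)N1C[C@H:4]([CH2:1])[c:9]2c1c(ccc2C)Cl)C`. C9 is the ring carbon that carries the unpaired electron. Its two neighbours in the benzene ring are the carbon bearing the amide nitrogen and the carbon bearing the methyl group. The chlorine stands on the second neighbour of the nitrogen-bearing carbon. The amide nitrogen also carries the allyl group: a methylene joined to C4, and C4 double-bonded to the terminal carbon C1. Besides these two carbons, C4 bears one hydrogen. The amide carbonyl links the nitrogen to the ring with the propyl group, and no atom of that ring carries a label.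

What has to change? C4-C9 forms. C1-C4 turns into a single bond. In the product, C1 is a methylene carbon with the unpaired electron, outside the new ring. The drawing shows a closure of a five-membered ring by an aryl radical at an allyl group.

A sceptic asks for the geometry before any energy. How close are C4 and C9 at the transition state, and what has become of the double bond there? For the forming bond, the calculation gives C4-C9 at 2.33 Å at the saddle, beside C1-C4 measuring 1.35 Å in the transition structure. What are the yardsticks on either side? The double bond comes in with C1-C4 measuring 1.32 Å at the reactant end. The new ring and its methylene arm show C4-C9 at 1.52 Å at the product end and a C1-C4 distance of 1.49 Å at the end of the path.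

Now the energies. For these, counting starts at the starting minimum, in gas-phase free energy (Grimme's treatment of low modes, 298 K, 1 atm). A neural network potential named OrbMol v2 produced structures and energies. How high is the climb to that structure? The calculation yields a 3.6 kcal/mol barrier. And where does the step finish? It comes out with a reaction energy of -34.7 kcal/mol, between the minima at either end. The path started from a single starting conformer. The potential imitates ωB97M-V with def2-TZVPD.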